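`C[C:4](=O)[C:7](C)(C)/[CH:6]=[CH:5]\O`

A: Start with the bonds. C4-C5 forms and C7-C4 breaks. That is the whole traffic in sigma bonds when `C[C:4](=O)[C:7](C)(C)/[CH:6]=[CH:5]\O` goes to `C[C:4](=O)[CH:5](O)[CH:6]=[C:7](C)C`.

B: So the acetyl group, attached through its carbonyl carbon C4, leaves the quaternary carbon C7 and ends up on C5, the carbon that bears the hydroxyl group.

A: Yes. And the double bond moves along the chain. C5-C6 drops to a single bond, while C7-C6 rises to a double bond. In the product the two methyl groups stand on an alkene carbon.

B: Count the atoms involved.

A: C4, C5, C6 and C7. The reacting atoms form a ring of four atoms at the transition state.

B: Then my questions. Where on the path does the transition state lie? How do the two sigma bonds stand relative to each other there? And how high is the barrier?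

A: We need conventions for all of that. On the bonding side, bond orders are Wiberg bond orders in the IAO basis and charges are IAO charges. On the energy side, the level is B3LYP-D3(BJ)/def2-SVP in the gas phase and the energies are given in electronic energy, unless something else is named; a barrier is counted from the minimum at the reactant end of the path.

B: Good. Walk me along from the reactant end. What do the acetyl carbon's two contacts look like at a point on the climb?

A: Look at both distances from C4 at once: 26% into the stretch of the path in which the bonds change, the electronic energy at B3LYP-D3(BJ)/def2-SVP in the gas phase stands at 48.4 kcal/mol above the minimum at the reactant end of the path; C4-C5 is 2.26 Å long (bond order 0.19), C7-C4 is 1.84 Å long (0.67).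

B: Next I want the top. Where is it?

A: In the calculation, the transition state comes at 48% of the stretch of the path in which the bonds change. Moreover, judged by how far the bond changes have come, the transition state is central.

B: And the two bonds at that place?

A: The computed bond orders say that at the transition state, C7-C4 is further along than C4-C5.

B: Is there any intermediate or resting place on the way?

A: The profile answers that plainly: the path has a single stage.

B: Now the height.

A: The saddle point stands for a barrier in electronic energy above the minimum at the reactant end of the path at B3LYP-D3(BJ)/def2-SVP in the gas phase that comes to 60.5 kcal/mol. A single-point energy on the same geometries yields a barrier in electronic energy above the minimum at the reactant end of the path at ωB97M-V/def2-TZVP//B3LYP-D3(BJ)/def2-SVP in the gas phase that comes to 64.1 kcal/mol.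

B: Noted. Then go over the top. What should I look at on the product side?

A: The same two distances from C4, now with the acetyl group on its way to the hydroxyl-bearing carbon.

B: Give me a point there.

A: On the descent, 74% into the stretch of the path in which the bonds change, the electronic energy at B3LYP-D3(BJ)/def2-SVP in the gas phase stands at 44.6 kcal/mol above the minimum at the reactant end of the path; C4-C5 is 1.80 Å long (bond order 0.71), C7-C4 is 2.36 Å long (0.16).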